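`C[C:7](=[O:10])[C:8](c1ccncc1)=[C:6]=[O:3].CO[C:2]#[CH:1]`

Which bonds are made and which are broken in this reaction, and do O10-C2 and C6-C1 belong among them: `C[C:7](=[O:10])[C:8](c1ccncc1)=[C:6]=[O:3].CO[C:2]#[CH:1]>>CO[c:2]1[o:10][c:7](C)[c:8](-c2ccncc2)[c:6](=[O:3])[cH:1]1`?

The step drawn here, read from left to right, is a [4+2] cycloaddition of an alpha-oxoketene with an alkyne to a 4H-pyran-4-one.

Yes, both belong among them. Two bonds are new on the product side: O10-C2 joins the ketone oxygen to the alkyne carbon C2, and C6-C1 joins the ketene carbon C6 to the alkyne carbon C1. No pair of atoms loses its bond outright. O10-C7, the double bond of the ketone group, drops to a single bond. C8-C6, the carbon-carbon double bond of the ketene, drops to a single bond as well. C7-C8 rises to a double bond. C2-C1, a triple bond on the left, is a double bond on the right.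

Now look at what sits on these atoms. In the ketene `C[C:7](=[O:10])[C:8](=[C:6]=[O:3])c1ccncc1`, C8 bears the ketone carbon C7 and a pyridine ring, attached through the ring carbon opposite the nitrogen. C7 bears a methyl group beside O10, and C6 is bonded to O3 by a double bond. The other molecule, `[CH:1]#[C:2]OC`, is an alkyne with a methoxy group: C2 bears the oxygen of that group, and C1 bears one hydrogen.

The product, `CO[c:2]1[cH:1][c:6](=[O:3])[c:8](-c2ccncc2)[c:7](C)[o:10]1`, holds a six-membered ring with one oxygen in it. Its ring atoms run O10, C2, C1, C6, C8, C7, and O3 stands outside the ring on C6.

One set of geometries, optimised at B3LYP-D3(BJ)/def2-SVP, serves both levels; all energies are electronic energies in the gas phase; by reaction energy is meant the difference between the separate, relaxed molecules of the two sides.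

The reaction energy of this step is -77.3 kcal/mol at B3LYP-D3(BJ)/def2-SVP, -73.4 kcal/mol at ωB97M-V/def2-TZVP; that is a shift of +3.9 kcal/mol.

For this class (277 counted steps), the same change of level shifts the reaction energy by +6.0 kcal/mol in the median, by +4.5 kcal/mol to +7.2 kcal/mol in eight of ten; among those counted, this step lies under that span.

Given a further step of the class, add 6.0 kcal/mol to the value at B3LYP-D3(BJ)/def2-SVP, and the result estimates its reaction energy at ωB97M-V/def2-TZVP, usually to within 1.5 kcal/mol (how far the span above reaches from its median); the margin is on the shift between the two levels alone, not on how accurate either level is.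

On this step: -77.3 kcal/mol plus 6.0 kcal/mol gives -71.3 kcal/mol; at ωB97M-V/def2-TZVP the calculation gives -73.4 kcal/mol; the difference, 2.1 kcal/mol, is outside the margin.

How often such an estimate holds was counted on some computed cases of the class; for further cases it may hold less often.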